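Can you walk me through this step, atom by atom, and tell me how high its barrier is?

Gladly. Let us start at the reactant end of the path, with the reaction as drawn: `C/[CH:4]=[CH:3]/[CH-:2][N+:6]#[C:1]C(F)(F)F>>C[C@H:4]1[CH:3]=[CH:2][N:6]=[C:1]1C(F)(F)F`. Take it one side at a time. On the left stands an open chain, `C/[CH:4]=[CH:3]/[CH-:2][N+:6]#[C:1]C(F)(F)F`, and it is worth reading along it slowly. C4 carries the methyl group and is double-bonded to C3. C3 is joined by a single bond to C2, which bears the formal negative charge. C2 is joined to N6, which bears the formal positive charge. N6 is triple-bonded to C1, and C1 carries the trifluoromethyl group. So the chain C4, C3, C2, N6, C1 runs through five atoms, with C4 and C1 as its two ends.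

Now the right side, `C[C@H:4]1[CH:3]=[CH:2][N:6]=[C:1]1C(F)(F)F`. The drawing holds a ring of five atoms and both formal charges are gone. C1-C4 is the one new bond that forms, and it closes the ring. C3-C4 drops to a single bond. C2-C3 rises to a double bond. C2-N6 is drawn single on both sides. The triple bond at N6 is drawn as a double bond on the right. Count the hydrogens as well: C2, C3 and C4 each carry one on both sides, and the methyl group and the trifluoromethyl group keep their carbons.

As drawn, from left to right, this step is a 1,5-electrocyclisation of a C-vinyl nitrile ylide.

The path has a single stage.

That leaves the open matters for the calculation: where the transition state lies, how far the forming bond has come there, and how high the barrier stands. Two conventions serve for everything that comes next. Unless something else is named, barriers are counted from the minimum at the reactant end of the path and given in electronic energy, in the gas phase, at B3LYP-D3(BJ)/def2-SVP. The bond orders are of Wiberg's kind, in the IAO basis.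

The atoms to watch are the two ends of the chain, C1 and C4. The point at 1% of the stretch of the path in which the bonds change has an electronic energy at B3LYP-D3(BJ)/def2-SVP in the gas phase of 9.8 kcal/mol above the minimum at the reactant end of the path, with 2.79 Å for C1-C4 (bond order 0.12).

Where does the transition state lie? The transition state comes at 34% of the stretch of the path in which the bonds change.

How far has the forming bond come at that point? Early or late is judged here by the bond order: the forming bond has come 24% of its way at the transition state (early under 40%, late over 60%), which makes it early; the place on the way, in per cent of the stretch, is a second measure.

And how high is the barrier, which was your question? The calculation gives a barrier of 13.1 kcal/mol in electronic energy above the minimum at the reactant end of the path at B3LYP-D3(BJ)/def2-SVP in the gas phase, next to a barrier of 11.2 kcal/mol in electronic energy above the minimum at the reactant end of the path at ωB97M-V/def2-TZVP//B3LYP-D3(BJ)/def2-SVP in the gas phase.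

Go on along the path and keep your eye on C1-C4, the bond that closes the ring. The point at 51% of the stretch of the path in which the bonds change has an electronic energy at B3LYP-D3(BJ)/def2-SVP in the gas phase of 10.7 kcal/mol above the minimum at the reactant end of the path, with 2.22 Å for C1-C4 (bond order 0.50).

At 51% of that stretch the path is not yet at its end: the energy there lies 50.9 kcal/mol above the minimum at the product end of the path.

The step has a reaction energy that comes to -40.2 kcal/mol in electronic energy between the minima at the two ends of the path at B3LYP-D3(BJ)/def2-SVP in the gas phase. On the same geometries the more reliable ωB97M-V/def2-TZVP gives this step a reaction energy of -47.9 kcal/mol.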